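The bonds to make in `CC[C:8]([CH:2]=[CH2:9])=[CH2:6].CN(C)C(=O)[C:7]#[CH:1]>>CC[C:8]1=[CH:2][CH2:9][C:7](C(=O)N(C)C)=[CH:1][CH2:6]1` are C9-C7 and C6-C1, and the double bonds C9-C2 and C8-C6 and the triple bond C7-C1 each have to give up one bond. The step drawn here, read from left to right, is a Diels-Alder reaction with an alkyne as the dienophile. Turning an acyl group about its bond to the alkyne carbon can give more than one saddle point, and only one of them is given here, so its barrier is not shown to be the lowest; a check of eight reactions of amide, aldehyde, trifluoromethyl ketone and diester alkynes (b3lyp-d3bj with def2-svp, up to five starts each) found two to four, the two lowest about the same in height on six, close on two.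

In the diene, C9 and C6 are the two methylene ends, each with two hydrogens. C9 is joined to C2, which bears one hydrogen, and C6 is joined to C8, which bears the ethyl group; a single bond links C2 and C8 as drawn. In the alkyne, C1 is the terminal carbon with one hydrogen, and C7 bears the dimethylamide group through its carbonyl carbon. As drawn, C9 pairs with the amide-bearing C7 and C6 pairs with the terminal C1. The product has a new ring of six carbons, in which C2-C8 rises to a double bond and C7-C1 is now a double bond. C8 with its ethyl group and C7 with its dimethylamide group stand across this ring from each other, and C9 and C6 are its two methylene carbons.

The geometries come from B3LYP-D3(BJ)/def2-SVP; the barriers, electronic energies in the gas phase, count from the separated molecules. Between B3LYP-D3(BJ)/def2-SVP and B3LYP-D3(BJ)/def2-TZVP this step's barrier moves by +2.9 kcal/mol: from 12.1 kcal/mol to 15.0 kcal/mol. The moves of 377 steps computed alike in its class have the median +2.9 kcal/mol; between +2.1 kcal/mol and +4.0 kcal/mol fall eight of ten moves: this step lies inside that span. Take the barrier at B3LYP-D3(BJ)/def2-SVP of a next step computed alike and add the median of its class; the barrier at B3LYP-D3(BJ)/def2-TZVP should lie within 1.1 kcal/mol of that: the sum lay that near in eight of ten or more of the steps counted. Left as they are, this step's two barriers are 2.9 kcal/mol apart; the median puts the sum at 15.0 kcal/mol, a distance of 0.0 kcal/mol: within the allowance. This step is one of the 377 steps counted.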